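In `C[C:1]1=[C:4](C)[CH2:5][CH2:9]1>>C[C:1]([C:4](C)=[CH2:5])=[CH2:9]`, which bonds change between which atoms, and what margin is to be kept on the barrier of a further step with the same bonds changing?

As drawn, a methyl group sits on C1 and another on C4, the two carbons of the ring double bond, and the methylene carbons C5 and C9 stand next to them, C5 on C4 and C9 on C1. A carbon-carbon bond breaks, two carbon-carbon single bonds become double bonds and a carbon-carbon double bond becomes a single bond: this step and the other members of its class, steps that start from one molecule, taken from a public data set and computed anew, share this pattern of bonds. Membership goes by the changing bonds and by which of them share an atom, not by what else the molecule bears; the largest member has 10 non-hydrogen atoms.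

The reactant is a cyclobutene bearing two methyl groups, and its ring holds the four carbons C1, C4, C5 and C9. The one double bond of that ring is C4-C1, and the single bond C5-C9 joins the two methylene carbons. C5-C9 breaks, and the ring is lost with it. In the same step C5-C4 rises to a double bond, C9-C1 rises to a double bond, and C4-C1 drops to a single bond. The product is an open-chain diene, a dimethylbutadiene. Its new double bonds are C5-C4 and C9-C1, which makes C5 and C9 its two methylene ends, now unconnected to one another. C1 and C4 form the central single bond of the chain, and each bears its methyl group and one methylene end.

In this class one molecule passes through the saddle point; its barriers here are measured from the minimum at the reactant end of the path, at B3LYP-D3(BJ)/def2-SVP, on that level's own geometries and harmonic frequencies, the gas ideal at 1 atm, 298.15 K. To reach a free energy of activation the electronic barrier is corrected for zero-point energy, for thermal enthalpy and, through minus the temperature times its change, for entropy. This step's barrier: 38.2 kcal/mol in electronic energy, 35.6 kcal/mol in free energy; the correction is -2.6 kcal/mol. -0.7 kcal/mol is the entropy term by itself: translation and nearly all rotation of the single molecule carry through to the saddle point unchanged. 35 of this class's steps give a median correction of -1.6 kcal/mol; their middle four fifths span -2.6 kcal/mol to -1.0 kcal/mol; the step told here lies at the lower end of that range. The rule to carry over: electronic barrier less 1.6 kcal/mol gives the barrier in free energy, within 1.0 kcal/mol for at least four in five counted steps. The rule's answer for this step is 36.6 kcal/mol, the calculated barrier 35.6 kcal/mol; they part by 1.0 kcal/mol: inside the margin.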